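`C/[N+:3]([CH2-:1])=[CH:7]/[C:6](C)=[O:2].CC[C:10]#[CH:5]`

How much does the barrier of this ring closure change when the group on C7 is ethyl in place of acetyl, and what looks different at the transition state?

Let us start with the drawing, before any energy. The acetyl member is `C/[N+:3]([CH2-:1])=[CH:7]/[C:6](C)=[O:2].CC[C:10]#[CH:5]>>CC[C:10]1=[CH:5][CH2:1][N:3](C)[C@@H:7]1[C:6](C)=[O:2]`. The ylide `[CH2-:1]/[N+:3](C)=[CH:7]\[C:6](C)=[O:2]` has a methylene end, C1, on the nitrogen N3, and N3 is joined by a double bond to C7, which carries the acetyl group with its carbonyl carbon C6 and oxygen O2. The alkyne `[CH:5]#[C:10]CC` has a terminal carbon, C5, and an inner carbon, C10, which bears an ethyl group. Two bonds form, C1-C5 and C7-C10, so a ring of five atoms closes. In the ethyl member the ylide is `[CH2-:1]/[N+:3](C)=[CH:7]\CC` and the alkyne is the same. The one change sits directly on C7, an atom that gains a bond.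

The forecaster reasoned that the ylide would donate from its filled orbital into the empty orbital of an alkyne with no activating group. It expected the acetyl group to spread the ylide charge onto the carbonyl oxygen and to pull the donor level down. The forecaster thought that the ethyl group would leave the ylide a high-lying donor. The forecaster concluded that the ethyl member would have the lower barrier, and it guessed a size for the gap.

Here the level is ωB97M-V/def2-TZVP//B3LYP-D3(BJ)/def2-SVP in the gas phase, energies are told in electronic energy and a barrier is measured from the separated molecules, save where something else is named. The blind forecast that the ethyl member would have the lower barrier holds: the barrier in electronic energy above the separated molecules at ωB97M-V/def2-TZVP//B3LYP-D3(BJ)/def2-SVP in the gas phase for the acetyl member, 7.2 kcal/mol, is higher than that for the ethyl member, 3.0 kcal/mol. Now the size of the effect: in the calculation, the barrier in electronic energy above the separated molecules at ωB97M-V/def2-TZVP//B3LYP-D3(BJ)/def2-SVP in the gas phase of the ethyl member lies 4.2 kcal/mol below that of the acetyl member. The blind forecast of 3.0 kcal/mol for the gap by which the ethyl member would lie below the other, both barriers taken in electronic energy above the separated molecules at ωB97M-V/def2-TZVP//B3LYP-D3(BJ)/def2-SVP in the gas phase, came out 1.2 kcal/mol too small, which counts as a hit. Beside these stands a second pair of barriers: the barrier in electronic energy above the separated molecules at B3LYP-D3(BJ)/def2-SVP in the gas phase for the acetyl member, 3.6 kcal/mol, is higher than that for the ethyl member, 0.0 kcal/mol.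

To see what each transition state looks like, take the new bonds one at a time. By bond order is meant the Wiberg bond order in the IAO basis, by charge the IAO charge, at B3LYP-D3(BJ)/def2-SVP. Ask of C7-C10, the bond at the changed atom, how it stands beside C1-C5. C1-C5 and C7-C10 are about equally far along at the transition state of the ethyl member. How evenly do the two bonds change in each member? The synchronicity at the transition state of the acetyl member, 0.76, is smaller than that at the transition state of the ethyl member, 0.97. Then the position on the path: the transition state is early in both members. Beside that, the two members are about the same in the mean share of their change in bond order that the two forming bonds have made and the charge on C5, all at the transition state.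

Where does each step end? The products are `CCC1=CCN(C)[C@@H]1C(C)=O` for the acetyl member and `CCC1=CCN(C)[C@H]1CC` for the ethyl member. The reaction energy in electronic energy between the separate, relaxed molecules of the two sides at ωB97M-V/def2-TZVP//B3LYP-D3(BJ)/def2-SVP in the gas phase for the acetyl member, -71.4 kcal/mol, is higher than that for the ethyl member, -84.4 kcal/mol.

Charges come next, starting on C7, the atom that bears the varied group. The charge on C7 at the transition state of the acetyl member, -0.21 e, is more negative than that at the transition state of the ethyl member, -0.14 e. On C10, its partner in the forming bond, the charge on C10 at the transition state of the acetyl member, -0.04 e, is more positive than that at the transition state of the ethyl member, -0.07 e. That leaves the methylene end. The charge on C1 at the transition state of the ethyl member, -0.32 e, is more negative than that at the transition state of the acetyl member, -0.20 e. Does the barrier go along with the charge on C1 in this pair?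

In this pair the lower barrier in electronic energy above the separated molecules at ωB97M-V/def2-TZVP//B3LYP-D3(BJ)/def2-SVP in the gas phase goes with the more negative charge on C1 at the transition state.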